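In `c1coc(N=[C:1]=[N:4]c2ccco2)c1.[O:2]=[CH:8][OH:9]>>c1coc(/N=[C:1](/[NH:4]c2ccco2)[O:2][CH:8]=[O:9])c1`, two bonds have to be made, N4-H9 and C1-O2, and one has to be broken, O9-H9. As drawn, from left to right, this step is an addition of a carboxylic acid to a carbodiimide over a ring of six, giving the O-acylisourea. The carbon C1 of `[C:1](=Nc1ccco1)=[N:4]c1ccco1` is bonded to two nitrogens, N4 among them, and each nitrogen carries a furan ring. In `[O:2]=[CH:8][OH:9]`, O2 is the carbonyl oxygen on C8, and O9 carries the hydrogen H9. H9 passes from O9 to N4, and O2 bonds to C1. In the drawn product, C8-O9 rises to a double bond, O2-C8 drops to a single bond and N4-C1 drops to a single bond.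

How high is the saddle point that joins these two sides? Which barrier is meant once the kind of energy and the level of theory are allowed to vary, and how far apart do the numbers stand?

For this step, unless the sentence names something else, read every energy as electronic energy at ωB97M-V/def2-TZVP on geometries from B3LYP-D3(BJ)/def2-SVP in the gas phase and every barrier as measured from the separated molecules. On that footing, the calculation gives a barrier of 12.5 kcal/mol at ωB97M-V/def2-TZVP//B3LYP-D3(BJ)/def2-SVP in the gas phase, in electronic energy, above the separated molecules. Every number that comes now belongs to one and the same saddle point on the path to `O=CO/C(=N\c1ccco1)Nc1ccco1`.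

Next comes a barrier of 11.1 kcal/mol at ωB97M-V/def2-TZVP//B3LYP-D3(BJ)/def2-SVP in the gas phase, in electronic energy with zero-point energy, above the separated molecules. The enthalpy of activation is the difference in enthalpy between the saddle point and the separated starting molecules. For this saddle point, the calculation has a barrier of 10.6 kcal/mol at ωB97M-V/def2-TZVP//B3LYP-D3(BJ)/def2-SVP in the gas phase, in enthalpy, above the separated molecules. Free energy is the next kind, and it comes in several forms. The step shows a barrier of 22.8 kcal/mol at ωB97M-V/def2-TZVP//B3LYP-D3(BJ)/def2-SVP in the gas phase, in free energy (harmonic, 1 atm), above the separated molecules. A different treatment of the low modes brings a barrier of 23.3 kcal/mol at ωB97M-V/def2-TZVP//B3LYP-D3(BJ)/def2-SVP in the gas phase, in free energy (low modes after Grimme, 1 atm), above the separated molecules. A change of standard state turns these two into a barrier of 20.9 kcal/mol at ωB97M-V/def2-TZVP//B3LYP-D3(BJ)/def2-SVP in the gas phase, in free energy (harmonic, 1 M), above the separated molecules and a barrier of 21.4 kcal/mol at ωB97M-V/def2-TZVP//B3LYP-D3(BJ)/def2-SVP in the gas phase, in free energy (low modes after Grimme, 1 M), above the separated molecules.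

Now the level of theory, on unchanged geometries. With the saddle point and the minima on both sides kept as optimised at B3LYP-D3(BJ)/def2-SVP, the barrier in electronic energy above the separated molecules in the gas phase comes to 6.1 kcal/mol at B3LYP-D3(BJ)/def2-SVP, 11.7 kcal/mol at B3LYP-D3(BJ)/def2-TZVP, 9.9 kcal/mol at PBE0-D3(BJ)/def2-TZVP and 12.5 kcal/mol at ωB97M-V/def2-TZVP. Two of these entries can also be stated as shifts. With B3LYP-D3(BJ)/def2-SVP as the reference, B3LYP-D3(BJ)/def2-TZVP//B3LYP-D3(BJ)/def2-SVP gives a barrier, counted from the separated molecules, that is 5.6 kcal/mol higher, in electronic energy in the gas phase. In the same way, with B3LYP-D3(BJ)/def2-SVP as the reference, PBE0-D3(BJ)/def2-TZVP//B3LYP-D3(BJ)/def2-SVP gives a barrier, counted from the separated molecules, that is 3.8 kcal/mol higher, in electronic energy in the gas phase.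

The path ends at the product. The step has a reaction energy of -4.4 kcal/mol at B3LYP-D3(BJ)/def2-SVP in the gas phase, in electronic energy, between the minima at the two ends of the path. It has a reaction energy of -7.1 kcal/mol at ωB97M-V/def2-TZVP//B3LYP-D3(BJ)/def2-SVP in the gas phase, in electronic energy, between the minima at the two ends of the path.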